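`CC(C)(CC#N)[c:2]1[n:8][s:6][c:1](=O)[o:7]1`

What becomes of the bonds C2-O7 and S6-C1 in `CC(C)(CC#N)[c:2]1[n:8][s:6][c:1](=O)[o:7]1>>CC(C)(CC#N)[C:2]#[N+:8][S-:6].O=[C:1]=[O:7]`?

As drawn, from left to right, this step is a loss of carbon dioxide from a 1,3,4-oxathiazol-2-one to a nitrile sulfide.

C2-O7 breaks and S6-C1 breaks, and the product side joins no two atoms that were unbonded in the reactant. The reactant `CC(C)(CC#N)[c:2]1[n:8][s:6][c:1](=O)[o:7]1` is one neutral molecule, a five-membered ring whose members are two carbons, one nitrogen, one oxygen and one sulfur. Two cuts in that ring leave two pieces of chain: one runs from C2 through N8 to S6, and the other holds C1 and O7. The longer piece becomes the open-chain molecule `CC(C)([C:2]#[N+:8][S-:6])CC#N`. There, C2-N8 is drawn as a triple bond, N8 carries a positive formal charge and S6 a negative one, and S6 stands at the end of the chain with N8 as its one bonded partner. The other piece becomes carbon dioxide, `O=[C:1]=[O:7]`. There, C1-O7 is drawn as a double bond, and the second oxygen on C1 is the carbonyl oxygen that C1 already bears in the ring. At C2 sits a quaternary carbon with two methyl groups and a cyanomethyl group on it. One molecule on the left thus stands against two on the right, a charged pair of atoms in one of them.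

Both reaction energies are differences between the separate, relaxed molecules of the two sides, product side less reactant side; in this class one molecule becomes two; a single level serves throughout, B3LYP-D3(BJ)/def2-SVP in the gas phase, for geometries and harmonic frequencies too; 298.15 K, every species an ideal gas at 1 atm. This step's reaction energy: 17.6 kcal/mol in electronic energy, 3.2 kcal/mol in free energy; the correction is -14.4 kcal/mol. The entropy term alone comes to -13.1 kcal/mol: two molecules move and turn freely where one did, and what was vibration is now free motion; beside the entropy term stands -1.3 kcal/mol of zero-point energy and thermal enthalpy. Over all 8,144 computed steps in which one molecule becomes two, whatever their class, none larger than 24 non-hydrogen atoms, -15.1 kcal/mol is the median correction, and from -17.1 kcal/mol to -13.3 kcal/mol lie four in five; without a class to go by, the estimate is the electronic reaction energy less 15.1 kcal/mol, give or take 2.0 kcal/mol. The margin is too narrow for some kinds of splitting, though, which take off about 18 kcal/mol. In this class by itself 261 steps are counted: a median correction of -14.0 kcal/mol, with four in five from -14.4 kcal/mol to -13.8 kcal/mol; this step lies at the lower end of that range. The reaction energy in free energy of a further step of this class is estimated by its electronic reaction energy less 14.0 kcal/mol, the margin being 0.4 kcal/mol, as far as that range reaches from the median; both margins are on the correction between the two kinds of energy, neither on the level's own error. For this step the coarser estimate is 2.5 kcal/mol, the computed value 3.2 kcal/mol: 0.7 kcal/mol away, inside the coarser rule's margin of 2.0 kcal/mol. The class's rule, worked likewise: 17.6 kcal/mol less 14.0 kcal/mol gives 3.6 kcal/mol, 0.4 kcal/mol from the computed 3.2 kcal/mol, inside the class's margin of 0.4 kcal/mol; on this step the class's rule is the closer of the two.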